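`C=CC[N+:4](=[CH2:1])[O-:9].CN(C)[C:3]#[C:5]C`

Exam question: how high is the barrier of this step at each level applied to one set of optimised structures, and how far does each level stand from the level of the geometry?

The ring of reacting atoms at the saddle point has five members, C1, N4, O9, C3 and C5, and the step is drawn as `C=CC[N+:4](=[CH2:1])[O-:9].CN(C)[C:3]#[C:5]C>>C=CC[N:4]1[CH2:1][C:5](C)=[C:3](N(C)C)[O:9]1`. In `C=CC[N+:4](=[CH2:1])[O-:9]`, N4 is double-bonded to C1 and single-bonded to O9; it carries a formal plus charge, O9 carries a formal minus charge, and a chain of three carbons ending in a double bond hangs on N4. In `C[C:5]#[C:3]N(C)C`, a triple bond joins C3 and C5; C3 bears the dimethylamino group and C5 bears a methyl group. Two bonds form, C1-C5 and O9-C3. C1-N4 drops to a single bond, and C5-C3 drops to a double bond. The product `C=CC[N:4]1[CH2:1][C:5](C)=[C:3](N(C)C)[O:9]1` is a neutral five-membered ring that holds N4, C1, C5, C3 and O9. The step drawn here, read from left to right, is a 1,3-dipolar cycloaddition of a nitrone to an alkyne.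

The saddle point and the minima on both sides were optimised at B3LYP-D3(BJ)/def2-SVP, and every other level named here is a single point on those structures. For the energies, the level is B3LYP-D3(BJ)/def2-SVP in the gas phase and the energies are given in electronic energy, unless something else is named; a barrier is counted from the complex of the two partners. How high is the barrier at the geometry's own level? What does each single point give on the same structures? By how much does each of them stand apart from the geometry's own level?

The levels are taken one functional after another, and within a functional one basis set after another. The series opens with the geometry's own level, where the step has a barrier of 15.9 kcal/mol at B3LYP-D3(BJ)/def2-SVP in the gas phase, in electronic energy, above the complex of the two partners. Its partner on the other basis set yields a barrier of 16.7 kcal/mol at B3LYP-D3(BJ)/def2-TZVP//B3LYP-D3(BJ)/def2-SVP in the gas phase, in electronic energy, above the complex of the two partners. The next functional in the series yields a barrier of 14.7 kcal/mol at PBE0-D3(BJ)/def2-SVP//B3LYP-D3(BJ)/def2-SVP in the gas phase, in electronic energy, above the complex of the two partners. Two single points then share a third functional, and the first of them returns a barrier of 17.6 kcal/mol at M06-2X/6-31G(d)//B3LYP-D3(BJ)/def2-SVP in the gas phase, in electronic energy, above the complex of the two partners. The second of them returns a barrier of 18.3 kcal/mol at M06-2X/6-311+G(d,p)//B3LYP-D3(BJ)/def2-SVP in the gas phase, in electronic energy, above the complex of the two partners. The last functional of the series yields a barrier of 19.8 kcal/mol at ωB97X-D/def2-TZVP//B3LYP-D3(BJ)/def2-SVP in the gas phase, in electronic energy, above the complex of the two partners.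

Now the reaction energies, from the minimum at one end of the path to the minimum at the other, in the same order. The opening pair of levels gives a -42.5 kcal/mol reaction energy at B3LYP-D3(BJ)/def2-SVP in the gas phase, in electronic energy, between the minima at the two ends of the path and a -38.0 kcal/mol reaction energy at B3LYP-D3(BJ)/def2-TZVP//B3LYP-D3(BJ)/def2-SVP in the gas phase, in electronic energy, between the minima at the two ends of the path. The next functional gives a -50.8 kcal/mol reaction energy at PBE0-D3(BJ)/def2-SVP//B3LYP-D3(BJ)/def2-SVP in the gas phase, in electronic energy, between the minima at the two ends of the path. The pair that shares the third functional gives a -50.5 kcal/mol reaction energy at M06-2X/6-31G(d)//B3LYP-D3(BJ)/def2-SVP in the gas phase, in electronic energy, between the minima at the two ends of the path and a -44.7 kcal/mol reaction energy at M06-2X/6-311+G(d,p)//B3LYP-D3(BJ)/def2-SVP in the gas phase, in electronic energy, between the minima at the two ends of the path. The series ends with a -44.2 kcal/mol reaction energy at ωB97X-D/def2-TZVP//B3LYP-D3(BJ)/def2-SVP in the gas phase, in electronic energy, between the minima at the two ends of the path.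

What remains is the shift of each barrier against the geometry's own level, again in the same order. For the partner on the other basis set, set against B3LYP-D3(BJ)/def2-SVP, B3LYP-D3(BJ)/def2-TZVP//B3LYP-D3(BJ)/def2-SVP moves the barrier, counted from the complex of the two partners, by 0.8 kcal/mol, which counts as about the same, both in electronic energy in the gas phase. With the next functional, set against B3LYP-D3(BJ)/def2-SVP, PBE0-D3(BJ)/def2-SVP//B3LYP-D3(BJ)/def2-SVP lowers the barrier, counted from the complex of the two partners, by 1.2 kcal/mol, both in electronic energy in the gas phase. For the first single point of the third functional, set against B3LYP-D3(BJ)/def2-SVP, M06-2X/6-31G(d)//B3LYP-D3(BJ)/def2-SVP raises the barrier, counted from the complex of the two partners, by 1.7 kcal/mol, both in electronic energy in the gas phase. For the second, set against B3LYP-D3(BJ)/def2-SVP, M06-2X/6-311+G(d,p)//B3LYP-D3(BJ)/def2-SVP raises the barrier, counted from the complex of the two partners, by 2.4 kcal/mol, both in electronic energy in the gas phase. Closing the series, set against B3LYP-D3(BJ)/def2-SVP, ωB97X-D/def2-TZVP//B3LYP-D3(BJ)/def2-SVP raises the barrier, counted from the complex of the two partners, by 3.9 kcal/mol, both in electronic energy in the gas phase.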